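A: In `[O:8]=[S@:4]([S:7][CH2:1]c1ccccc1)c1c(F)c(F)c(F)c(F)c1F`, S4 carries O8, S7 and a pentafluorophenyl ring, and S7 is joined to C1, which bears a phenyl ring and H1.

B: And the other member?

A: `[O:8]=[S@:4]([S:7][CH2:1]c1ccccc1)c1ccncc1` has a 4-pyridyl ring on S4 and the same benzyl side.

B: Which bonds change?

A: Drawn for the pentafluorophenyl member, the step is `Fc1c(F)c(F)c([S@:4](=[O:8])[S:7][CH2:1]c2ccccc2)c(F)c1F>>Fc1c(F)c(F)c([S:4][OH:8])c(F)c1F.c1ccc([CH:1]=[S:7])cc1`. H1-O8 forms, H1-C1 and S7-S4 break, S4-O8 drops from a double to a single bond, and C1-S7 gains double-bond character. The products are `S=Cc1ccccc1`, common to both members, and `OSc1c(F)c(F)c(F)c(F)c1F` or `OSc1ccncc1`. At the transition state the reacting atoms form a ring of five atoms.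

B: Where does the change sit?

A: Directly on S4, one end of the S7-S4 bond that breaks.

B: What would one expect from the structures?

A: The forecaster pictured the electrons of S7-S4 drifting onto S4. The forecaster reasoned that a group stabilising extra density on S4 and its ring should lower the barrier. It judged the pentafluorophenyl ring more strongly withdrawing than the 4-pyridyl ring. The forecaster expected the pentafluorophenyl member to have the lower barrier, and it guessed a size for the gap.

B: Now the energies.

A: Unless something else is named, an energy here is an electronic energy at ωB97M-V/def2-TZVP on geometries from B3LYP-D3(BJ)/def2-SVP in the gas phase and a barrier is counted from the reactant at its lowest located minimum. The blind forecast that the pentafluorophenyl member would have the lower barrier does not hold: the barrier in electronic energy above the reactant at its lowest located minimum at ωB97M-V/def2-TZVP//B3LYP-D3(BJ)/def2-SVP in the gas phase for the pentafluorophenyl member, 28.3 kcal/mol, is higher than that for the 4-pyridyl member, 26.2 kcal/mol.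

B: And the gap between the members?

A: The barrier in electronic energy above the reactant at its lowest located minimum at ωB97M-V/def2-TZVP//B3LYP-D3(BJ)/def2-SVP in the gas phase of the 4-pyridyl member lies 2.1 kcal/mol below that of the pentafluorophenyl member. The blind forecast of 2.5 kcal/mol for the gap by which the pentafluorophenyl member would lie below the other, both barriers taken in electronic energy above the reactant at its lowest located minimum at ωB97M-V/def2-TZVP//B3LYP-D3(BJ)/def2-SVP in the gas phase, came out 4.6 kcal/mol too large.

B: Now the transition state of each member. Start with S7-S4, the bond at the atom carrying the changed group.

A: Bond orders are Wiberg bond orders in the IAO basis, at B3LYP-D3(BJ)/def2-SVP. For the bonds around the pentafluorophenyl ring, H1-O8 and S7-S4 are about equally far along at the transition state of the pentafluorophenyl member.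

B: And the hydrogen in that member?

A: H1-C1 and H1-O8 are about equally far along at the transition state of the pentafluorophenyl member.

B: The 4-pyridyl member?

A: H1-O8, H1-C1 and S7-S4 are about equally far along at the transition state of the 4-pyridyl member.

B: Set side by side?

A: The two members are about the same in the mean share of their change in bond order that the three forming and breaking bonds have made, the share of its change in bond order that H1-O8 has made, the share of its change in bond order that H1-C1 has made, the share of its change in bond order that S7-S4 has made and the synchronicity, all at the transition state. Along the path, the transition state is central in both members.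

B: Where does the step end?

A: For the products, the reaction energy in electronic energy between the separate, relaxed molecules of the two sides at ωB97M-V/def2-TZVP//B3LYP-D3(BJ)/def2-SVP in the gas phase for the pentafluorophenyl member, 15.5 kcal/mol, and that for the 4-pyridyl member, 15.3 kcal/mol, are about the same.

B: And the barriers from the calculation that supplied the geometries?

A: That calculation has its own pair: the barrier in electronic energy above the reactant at its lowest located minimum at B3LYP-D3(BJ)/def2-SVP in the gas phase for the pentafluorophenyl member, 17.5 kcal/mol, is higher than that for the 4-pyridyl member, 14.1 kcal/mol.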